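Take the two reactants as drawn, `C[C:7]1=[C:2](c2c(F)c(F)c(F)c(F)c2F)[CH2:6][S:5](=O)(=O)[CH2:4]1` and `C[C:7]1=[C:2](F)[CH2:6][S:5](=O)(=O)[CH2:4]1`, and tell me what you see. Both are five-membered rings. S5 carries two oxygens and sits between the methylene carbons C4 and C6, while C7 and C2 share the double bond. C7 bears a methyl group in both. What differs? Only the group on C2: pentafluorophenyl in one member, fluoro in the other.

Now, which bonds have to change? Two bonds break, C6-S5 and C4-S5, and sulfur dioxide leaves. C6-C2 rises to a double bond, C7-C4 rises to a double bond, and C2-C7 drops to a single bond. You end with the diene `[CH2:4]=[C:7](C)[C:2](=[CH2:6])c1c(F)c(F)c(F)c(F)c1F` or `[CH2:4]=[C:7](C)[C:2](=[CH2:6])F`. Where does that put the varied group? It stands on C2, an atom inside the changing framework, next to C6, which gives up its bond to S5.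

What would you guess from the structures alone? The forecaster thought that the fluoro group could not delocalize the developing diene character. The forecaster expected the pentafluorophenyl ring to conjugate with the new double bond between C2 and C6. That delocalization should stabilize the partly formed diene at the transition state more than the ring olefin of the reactant. The forecaster reasoned that a twist of the ring would blunt this effect. The forecaster concluded that the pentafluorophenyl member would have the lower barrier and guessed a gap in its favour.

Unless something else is named, an energy here is an electronic energy at ωB97M-V/def2-TZVP on geometries from B3LYP-D3(BJ)/def2-SVP in the gas phase, and a barrier is counted from the reactant at its lowest located minimum. The blind forecast that the pentafluorophenyl member would have the lower barrier does not hold: the barrier in electronic energy above the reactant at its lowest located minimum at ωB97M-V/def2-TZVP//B3LYP-D3(BJ)/def2-SVP in the gas phase for the pentafluorophenyl member, 36.9 kcal/mol, is higher than that for the fluoro member, 33.9 kcal/mol. On the size of the gap, the blind forecast of 1.5 kcal/mol for the gap by which the pentafluorophenyl member would lie below the other, both barriers taken in electronic energy above the reactant at its lowest located minimum at ωB97M-V/def2-TZVP//B3LYP-D3(BJ)/def2-SVP in the gas phase, came out 4.5 kcal/mol too large. So what separates the two members? In the calculation, the barrier in electronic energy above the reactant at its lowest located minimum at ωB97M-V/def2-TZVP//B3LYP-D3(BJ)/def2-SVP in the gas phase of the pentafluorophenyl member lies 3.0 kcal/mol above that of the fluoro member.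

Let us open up the two transition states. Charges are IAO charges and bond orders are Wiberg bond orders in the IAO basis, at B3LYP-D3(BJ)/def2-SVP. The transition state is central in both members. Which bond do you ask about next? Take C6-S5, at the carbon bonded to C2. In the optimised structures, C6-S5 at the transition state of the fluoro member, 2.22 Å, is shorter than that bond at the transition state of the pentafluorophenyl member, 2.45 Å. And the bond at the far methylene? Here C4-S5 at the transition state of the fluoro member, 2.35 Å, is longer than that bond at the transition state of the pentafluorophenyl member, 2.22 Å. Now read each member by itself. For the fluoro member, C4-S5 at the transition state of the fluoro member, 2.35 Å, is longer than C6-S5, 2.22 Å. For the pentafluorophenyl member, C6-S5 at the transition state of the pentafluorophenyl member, 2.45 Å, is longer than C4-S5, 2.22 Å.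

What about the charges on the three atoms involved? At the first methylene carbon, the charge on C6 at the transition state of the fluoro member, -0.39 e, is more negative than that at the transition state of the pentafluorophenyl member, -0.30 e. At the second, the charge on C4 at the transition state of the fluoro member, -0.31 e, is more positive than that at the transition state of the pentafluorophenyl member, -0.35 e. On the sulfur, the charge on S5 at the transition state of the pentafluorophenyl member, 1.51 e, is more negative than that at the transition state of the fluoro member, 1.54 e.

Where does the step end? The reaction energy in electronic energy between the separate, relaxed molecules of the two sides at ωB97M-V/def2-TZVP//B3LYP-D3(BJ)/def2-SVP in the gas phase for the pentafluorophenyl member, 19.4 kcal/mol, is higher than that for the fluoro member, 15.1 kcal/mol. Take one more look at the barriers. The barrier in electronic energy above the reactant at its lowest located minimum at B3LYP-D3(BJ)/def2-SVP in the gas phase for the pentafluorophenyl member, 22.6 kcal/mol, is higher than that for the fluoro member, 20.0 kcal/mol.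

Does the charge on C6 go along with the barrier in this pair?

In this pair the lower barrier in electronic energy above the reactant at its lowest located minimum at ωB97M-V/def2-TZVP//B3LYP-D3(BJ)/def2-SVP in the gas phase goes with the more negative charge on C6 at the transition state.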